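Question: for the addition of `[CH2:3]=[C:1]1CC(=O)OC1=O` across the ring of `O=c1[cH:7][cH:6][cH:5][cH:9]o1`, state which bonds change and how the barrier moves when the energy is evaluated at other levels on the same set of geometries.

Two bonds have to be made. C7-C3 forms between a ring carbon of `O=c1o[cH:9][cH:5][cH:6][cH:7]1` and the methylene end of `O=C1C[C:1](=[CH2:3])C(=O)O1`. C9-C1 forms between the ring carbon next to the ring oxygen and the carbon of the anhydride ring that carries the methylene group. Inside the first molecule, C7-C6 drops to a single bond, and C5-C9 drops to a single bond as well. Between these two, C6-C5 rises to a double bond. In the second molecule, C3-C1 drops to a single bond. No bond is broken outright. The product `O=C1C[C@@:1]2(C(=O)O1)[C@H:9]1OC(=O)[C@H:7]([CH:6]=[CH:5]1)[CH2:3]2` holds a new six-membered ring made of C1, C3, C7, C6, C5 and C9, bridged by the lactone group that links C7 and C9. C1 belongs both to this new ring and to the anhydride ring, so it is a spiro centre.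

The saddle point and the minima on both sides were optimised at B3LYP-D3(BJ)/def2-SVP in the gas phase. Every other level enters as a single point on those geometries. What is open is this: how high is the barrier, and by how much does it move from one level to the next?

The convention comes before any energy: barriers are counted from the separated molecules; unless something else is named they are given in electronic energy, in the gas phase, at B3LYP-D3(BJ)/def2-SVP.

The shifts are taken in the order of the level names. According to the calculation, going from B3LYP-D3(BJ)/def2-SVP to ωB97M-V/def2-TZVP//B3LYP-D3(BJ)/def2-SVP, in electronic energy in the gas phase, raises the barrier, counted from the separated molecules, by 4.7 kcal/mol. With the next functional and its Pople-type basis set, going from B3LYP-D3(BJ)/def2-SVP to ωB97X-D/6-311+G(d,p)//B3LYP-D3(BJ)/def2-SVP, in electronic energy in the gas phase, raises the barrier, counted from the separated molecules, by 5.0 kcal/mol. For the remaining level, going from B3LYP-D3(BJ)/def2-SVP to ωB97X-D/def2-TZVP//B3LYP-D3(BJ)/def2-SVP, in electronic energy in the gas phase, raises the barrier, counted from the separated molecules, by 7.4 kcal/mol.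

Now the barriers themselves, in the same order. At the geometry's own level the calculation gives a barrier in electronic energy above the separated molecules at B3LYP-D3(BJ)/def2-SVP in the gas phase that comes to 11.4 kcal/mol. The next level yields a barrier in electronic energy above the separated molecules at ωB97M-V/def2-TZVP//B3LYP-D3(BJ)/def2-SVP in the gas phase that comes to 16.1 kcal/mol. Then comes a barrier in electronic energy above the separated molecules at ωB97X-D/6-311+G(d,p)//B3LYP-D3(BJ)/def2-SVP in the gas phase that comes to 16.4 kcal/mol. The remaining single points give a barrier in electronic energy above the separated molecules at ωB97X-D/def2-TZVP//B3LYP-D3(BJ)/def2-SVP in the gas phase that comes to 18.8 kcal/mol.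

How does the product stand against the two separate molecules? At the geometry's own level the calculation gives a -23.4 kcal/mol reaction energy in electronic energy between the separate, relaxed molecules of the two sides at B3LYP-D3(BJ)/def2-SVP in the gas phase. The next level yields a -28.5 kcal/mol reaction energy in electronic energy between the separate, relaxed molecules of the two sides at ωB97M-V/def2-TZVP//B3LYP-D3(BJ)/def2-SVP in the gas phase. Then comes a -27.6 kcal/mol reaction energy in electronic energy between the separate, relaxed molecules of the two sides at ωB97X-D/6-311+G(d,p)//B3LYP-D3(BJ)/def2-SVP in the gas phase. The remaining single points give a -24.6 kcal/mol reaction energy in electronic energy between the separate, relaxed molecules of the two sides at ωB97X-D/def2-TZVP//B3LYP-D3(BJ)/def2-SVP in the gas phase.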